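How high is the barrier of this step, and what does that single number stand for?

Start with the groups in `C[CH:8]=[N+:6]=[N-:5].C/[CH:7]=[CH:9]/[N+](=O)[O-]>>C[C@@H:8]1[N:6]=[N:5][C@@H:9]([N+](=O)[O-])[C@@H:7]1C`. C8 carries a methyl group and is bonded to N6, the central nitrogen with the formal positive charge, while N5 at the end of the chain has the formal negative charge. On the other molecule C7 carries a methyl group, and its neighbour C9 carries the nitro group. The new bonds are C8-C7 and N5-C9, C8-N6 drops to a single bond, C7-C9 drops to a single bond, and the product is a five-membered ring. As drawn, from left to right, this step is a 1,3-dipolar cycloaddition of a diazo compound to an alkene.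

What would one expect from these structures alone? The forecaster reasoned that the diazo compound should act as a nucleophile. It reasoned that the nitro group should make the alkene very electron-poor. The forecaster concluded that a small gap between the orbitals of the partners would give a low barrier. It argued that two pi bonds becoming two sigma bonds should make the reaction strongly exothermic.

Every energy from here on rests on one convention: unless something else is named, barriers are counted from the separated molecules and given in electronic energy, in the gas phase, at ωB97M-V/def2-TZVP//B3LYP-D3(BJ)/def2-SVP. The saddle point, where the reacting atoms form a ring of five atoms, carries an 8.5 kcal/mol barrier in electronic energy above the separated molecules at ωB97M-V/def2-TZVP//B3LYP-D3(BJ)/def2-SVP in the gas phase. The blind forecast of 9.0 kcal/mol for the barrier in electronic energy above the separated molecules at ωB97M-V/def2-TZVP//B3LYP-D3(BJ)/def2-SVP in the gas phase proved 0.5 kcal/mol too high, which counts as a hit.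

That count starts from molecules that have yet to meet. Once the two partners have met, the climb comes out as a 12.7 kcal/mol barrier in electronic energy above the complex of the two partners at ωB97M-V/def2-TZVP//B3LYP-D3(BJ)/def2-SVP in the gas phase.

Next, hold the structures fixed and change only the method. Level after level on the same structures (the saddle point and the minima on both sides, from B3LYP-D3(BJ)/def2-SVP), the barrier in electronic energy above the separated molecules in the gas phase reads 5.0 kcal/mol at B3LYP-D3(BJ)/def2-SVP, 11.9 kcal/mol at B3LYP/6-31G(d), 3.9 kcal/mol at B3LYP-D3(BJ)/6-31G(d), 7.9 kcal/mol at ωB97X-D/def2-SVP and 8.5 kcal/mol at ωB97M-V/def2-TZVP. Each of these can also be read as a shift from the level that produced the geometries. Going from B3LYP-D3(BJ)/def2-SVP to B3LYP/6-31G(d)//B3LYP-D3(BJ)/def2-SVP, in electronic energy in the gas phase, raises the barrier, counted from the separated molecules, by 6.9 kcal/mol. Next, going from B3LYP-D3(BJ)/def2-SVP to B3LYP-D3(BJ)/6-31G(d)//B3LYP-D3(BJ)/def2-SVP, in electronic energy in the gas phase, lowers the barrier, counted from the separated molecules, by 1.1 kcal/mol. Then, going from B3LYP-D3(BJ)/def2-SVP to ωB97X-D/def2-SVP//B3LYP-D3(BJ)/def2-SVP, in electronic energy in the gas phase, raises the barrier, counted from the separated molecules, by 2.9 kcal/mol.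

Last comes the surrounding medium, through two continuum treatments of each of two solvents. Going from the gas phase to a conductor-like polarizable continuum model of acetonitrile at B3LYP-D3(BJ)/def2-SVP, in electronic energy, lowers the barrier, counted from the separated molecules, by 1.4 kcal/mol. With the second treatment, going from the gas phase to the SMD (solvation model based on density) continuum model of acetonitrile at B3LYP-D3(BJ)/def2-SVP, in electronic energy, lowers the barrier, counted from the separated molecules, by 1.3 kcal/mol. For the other solvent, going from the gas phase to a conductor-like polarizable continuum model of toluene at B3LYP-D3(BJ)/def2-SVP, in electronic energy, moves the barrier, counted from the separated molecules, by 0.6 kcal/mol: the two values count as about the same. With its second treatment, going from the gas phase to the SMD (solvation model based on density) continuum model of toluene at B3LYP-D3(BJ)/def2-SVP, in electronic energy, moves the barrier, counted from the separated molecules, by 0.1 kcal/mol: the two values count as about the same.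

The remaining question is where the step leads. The overall change is a -37.5 kcal/mol reaction energy in electronic energy between the separate, relaxed molecules of the two sides at ωB97M-V/def2-TZVP//B3LYP-D3(BJ)/def2-SVP in the gas phase. The blind forecast of -37.0 kcal/mol for the reaction energy in electronic energy between the separate, relaxed molecules of the two sides at ωB97M-V/def2-TZVP//B3LYP-D3(BJ)/def2-SVP in the gas phase proved 0.5 kcal/mol too high, which counts as a hit. The path itself closes with a -33.3 kcal/mol reaction energy in electronic energy between the minima at the two ends of the path at ωB97M-V/def2-TZVP//B3LYP-D3(BJ)/def2-SVP in the gas phase. The geometry's own level gives a -24.9 kcal/mol reaction energy in electronic energy between the minima at the two ends of the path at B3LYP-D3(BJ)/def2-SVP in the gas phase.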